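Take nothing on trust, and begin with what is drawn at the reactant end of the path, where two separate molecules stand and neither new bond exists yet. The whole step reads `C[C:3]#[N+:5][CH2-:1].C[C:6]#[C:8]CC#N>>C[C:3]1=[N:5][CH2:1][C:6](C)=[C:8]1CC#N`. The step drawn here, read from left to right, is a 1,3-dipolar cycloaddition of a nitrile ylide to an alkyne.

Check the left side atom by atom. In the first molecule C1 is a methylene end with a formal negative charge, and it is bonded to N5, which has a formal positive charge. N5 is joined in turn to C3, and C3 carries a methyl group. In the second molecule C6 and C8 are the two carbons of the triple bond. C6 carries a methyl group, while C8 carries a methylene group that leads on to the cyano group. The cyano group appears unchanged on the right, and so do both methyl groups. The molecule on the right holds a five-membered ring and no formal charges.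

The drawing demands two new bonds: C3-C8 forms and C1-C6 forms. C8-C6 is a triple bond on the left and a double bond on the right, and so is C3-N5. The drawing says nothing about distances or energies. For those the witness is the calculation, and its terms need stating. Its energies come in this setting: the setting, unless another is named: electronic energy, B3LYP-D3(BJ)/def2-SVP, the gas phase, with a barrier measured from the complex of the two partners. By bond order is meant the Wiberg bond order in the IAO basis.

The audit starts with C3 and C8, then C1 and C6. What separates each pair at the start of the stretch in which the bonds change? Once 2% of the stretch of the path in which the bonds change lies behind, the electronic energy at B3LYP-D3(BJ)/def2-SVP in the gas phase has come to 7.4 kcal/mol above the complex of the two partners; C3-C8 measures 2.71 Å (bond order 0.06), C1-C6 measures 2.84 Å (0.06).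

The next demand concerns the saddle point of the path. Where does the transition state lie? 29% of the stretch of the path in which the bonds change lies before the transition state. How high does it stand? The calculation arrives at a barrier that comes to 11.4 kcal/mol above the complex of the two partners, in electronic energy at B3LYP-D3(BJ)/def2-SVP in the gas phase. A second estimate gives a barrier that comes to 12.7 kcal/mol above the complex of the two partners, in electronic energy at ωB97M-V/def2-TZVP//B3LYP-D3(BJ)/def2-SVP in the gas phase. How far have the two forming bonds come there? At the transition state the two forming bonds stand, on average, at 20% of their change in bond order; under 40% counts as early and over 60% as late, so it is early; the per cent of the stretch measures something else, the place on the way. The path runs in one stage.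

Back to the atoms, and to C3-C8 and C1-C6 in particular. What do these two bonds measure further along the stretch? Once 97% of the stretch of the path in which the bonds change lies behind, the electronic energy at B3LYP-D3(BJ)/def2-SVP in the gas phase has come to 64.1 kcal/mol below the complex of the two partners; C3-C8 measures 1.69 Å (bond order 0.96), C1-C6 measures 1.56 Å (0.98).

The path goes on beyond the point at 97% of that stretch: the energy there is still 22.8 kcal/mol above the minimum at the product end of the path. The step carries a -86.9 kcal/mol reaction energy between the minima at the two ends of the path, in electronic energy at B3LYP-D3(BJ)/def2-SVP in the gas phase.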